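I start with what sits on the reacting atoms. In `C[C:7]#[N+:5][O-:8]` the carbon C7 bears a methyl group and is joined to N5, which carries the oxide oxygen O8. In `C[C:9](C)=[CH:6]Cl` the carbon C9 bears two methyl groups, and C6 bears a chlorine and one hydrogen. The ring I want is `C[C:7]1=[N:5][O:8][C@@H:6](Cl)[C:9]1(C)C`. C7-C9 forms. O8-C6 forms. The C9-C6 bond drops to a single bond, and C7-N5 goes from triple to double as drawn. At the saddle point the reacting atoms form a ring of five.

How high is the climb? The forecaster reasoned that such additions should be easy, because two pi bonds are traded for two sigma bonds. It reasoned that the two methyl groups on C9 would get in the way of the new carbon-carbon bond. The chlorine was expected to make the alkene a somewhat poorer partner, while the methyl groups should help. On balance the forecaster expected a barrier somewhat above that of a plain terminal alkene.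

And the energy released? The forecaster expected a strongly exothermic step, and it thought the new quaternary carbon at C9 would take a share of that away.

Now I need a convention: what follows is electronic energy at ωB97M-V/def2-TZVP on geometries from B3LYP-D3(BJ)/def2-SVP in the gas phase wherever nothing else is named, with each barrier counted from the separated molecules. For the climb I commit to a barrier in electronic energy above the separated molecules at ωB97M-V/def2-TZVP//B3LYP-D3(BJ)/def2-SVP in the gas phase that comes to 18.9 kcal/mol. The blind forecast of 14.0 kcal/mol for the barrier in electronic energy above the separated molecules at ωB97M-V/def2-TZVP//B3LYP-D3(BJ)/def2-SVP in the gas phase came out 4.9 kcal/mol too low.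

On to the other side of the hill, where the ring is closed. The calculation gives a -49.3 kcal/mol reaction energy in electronic energy between the separate, relaxed molecules of the two sides at ωB97M-V/def2-TZVP//B3LYP-D3(BJ)/def2-SVP in the gas phase. On that number, the blind forecast of -38.0 kcal/mol for the reaction energy in electronic energy between the separate, relaxed molecules of the two sides at ωB97M-V/def2-TZVP//B3LYP-D3(BJ)/def2-SVP in the gas phase came out 11.3 kcal/mol too high.

One saddle point, several answers. Keeping the structures of the saddle point and of the minima on both sides as B3LYP-D3(BJ)/def2-SVP gave them, the barrier in electronic energy above the separated molecules in the gas phase is 14.5 kcal/mol at B3LYP-D3(BJ)/def2-SVP, 21.4 kcal/mol at B3LYP/6-31G(d), 13.3 kcal/mol at B3LYP-D3(BJ)/6-31G(d), 21.9 kcal/mol at M06-2X/def2-TZVP and 18.9 kcal/mol at ωB97M-V/def2-TZVP. I go through the shifts one at a time. In electronic energy in the gas phase, the change from B3LYP-D3(BJ)/def2-SVP to B3LYP/6-31G(d)//B3LYP-D3(BJ)/def2-SVP raises the barrier, counted from the separated molecules, by 6.9 kcal/mol. Next, in electronic energy in the gas phase, the change from B3LYP-D3(BJ)/def2-SVP to B3LYP-D3(BJ)/6-31G(d)//B3LYP-D3(BJ)/def2-SVP lowers the barrier, counted from the separated molecules, by 1.2 kcal/mol. And then, in electronic energy in the gas phase, the change from B3LYP-D3(BJ)/def2-SVP to M06-2X/def2-TZVP//B3LYP-D3(BJ)/def2-SVP raises the barrier, counted from the separated molecules, by 7.5 kcal/mol.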